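The forecaster thought at once of a nucleophilic dipole meeting a very electrophilic triple bond. I hold that thought for a moment and read the drawing myself. The step drawn here, read from left to right, is a 1,3-dipolar cycloaddition of a nitrile ylide to an alkyne. Partner A is `[CH2-:9][N+:7]#[C:8]c1ccc(OC)cc1`, which bears N7, C8 and C9, and partner B is `N#C[C:6]#[C:3]C#N`, which bears C3 and C6. I go through partner A atom by atom. C8 carries the methoxyphenyl ring and is triply bonded to N7 as drawn. N7 carries the formal positive charge. C9 is a methylene end with the formal negative charge. Partner B is simple. C3 and C6 share the triple bond, and each of them carries one cyano group.

Now the bonds. Two bonds must form: C8-C6 and C9-C3. C6-C3 drops to a double bond, and so does C8-N7. The drawn product holds a five-membered ring. I settle that and move on to what somebody would predict from these drawings alone.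

The forecaster reasoned that the methoxyphenyl group would push electron density into the dipole. It reasoned that the two cyano groups would pull density away from C3 and C6. Such a pairing should give a low barrier. The forecaster expected that barrier to be counted from a complex of the two partners, with only a low remaining climb. Next came the shape of the transition state. The forecaster pictured the most nucleophilic charge on C9, probably mistakenly, since the nucleophilic end of such a nitrile ylide is usually the nitrile carbon, C8. It expected the C9-C3 bond to be well advanced. On that same premise C8 was thought to be less nucleophilic, and it was also thought to be shielded by the aryl ring. The forecaster concluded that the C8-C6 distance should stay much longer than the C9-C3 distance. It then judged that a low barrier and a strongly exothermic ring closure would place the transition state early. The triple bond should be only slightly bent there, and the dipole should be only slightly distorted.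

That is the whole forecast. I have three questions for the calculation: how long, how far along, how high. I take them in that order.

I start at the saddle point. It carries a single imaginary frequency of 161i cm-1. I look at one forming bond and then the other. The optimised structure has C8-C6 measuring 2.52 Å at the transition state. The forecast of 2.62 Å for C8-C6 is 0.10 Å longer than the calculated value and counts as a hit. On the other side of the ring I find C9-C3 measuring 2.57 Å. The forecast of 2.20 Å for C9-C3 is 0.37 Å shorter than the calculated value. I set the two side by side. C9-C3 at the transition state, 2.57 Å, is longer than C8-C6, 2.52 Å. The guess that C8-C6 would stay much longer than C9-C3 does not hold. For scale, I go to the end of the path. It closes with C8-C6 measuring 1.50 Å at the product end of the path and C9-C3 measuring 1.51 Å.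

Lengths alone leave the second question open, so I turn to the bonding. The bond orders are of Wiberg's kind, in the IAO basis and the charges are IAO charges, at B3LYP-D3(BJ)/def2-SVP. The saddle point has a bond order of 0.17 for C8-C6 at the transition state and a bond order of 0.16 for C9-C3. The bonds of the partners themselves come with a bond order of 2.33 for C6-C3 and a bond order of 1.51 for C9-N7. C8-C6 stands at 11% of its change in bond order, and C9-C3 stands at 12% of its change in bond order. The two forming bonds have made 11% of their change in bond order on average. Concerning the position along the path, the blind forecast that the transition state would be early holds: the transition state is early.

I compare the two new bonds with each other. C9-C3 and C8-C6 are about equally far along at the transition state, with a synchronicity of 0.99 at the transition state. I check the motion across the saddle as well. Of the stretching of the two forming bonds in the imaginary mode, C9-C3 makes up 71%. Next, charge. Partner A has given up 0.28 e of charge at the transition state, and partner B has taken up 0.28 e of charge at the transition state.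

Only now do I need energies. What follows is electronic energy at ωB97X-D/def2-TZVP on geometries from B3LYP-D3(BJ)/def2-SVP in the gas phase wherever nothing else is named, with each barrier counted from the complex of the two partners. I begin with the price of reshaping the partners. The electronic distortion energy of partner A at B3LYP-D3(BJ)/def2-SVP in the gas phase, 5.4 kcal/mol, and that of partner B, 6.2 kcal/mol, are about the same. Against that price stands an electronic interaction energy of -20.7 kcal/mol between the two distorted partners at the transition state at B3LYP-D3(BJ)/def2-SVP in the gas phase. The whole step comes with a reaction energy of -93.2 kcal/mol in electronic energy between the minima at the two ends of the path at ωB97X-D/def2-TZVP//B3LYP-D3(BJ)/def2-SVP in the gas phase. One question remains: how high is the climb from the complex? The calculation gives a barrier of 1.4 kcal/mol in electronic energy above the complex of the two partners at ωB97X-D/def2-TZVP//B3LYP-D3(BJ)/def2-SVP in the gas phase. The blind forecast of 6.0 kcal/mol for the barrier in electronic energy above the complex of the two partners at ωB97X-D/def2-TZVP//B3LYP-D3(BJ)/def2-SVP in the gas phase lies 4.6 kcal/mol over the calculated value.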